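The first reaction is `C/[C:6](=[N:4]\N)[CH:7](C)[CH:1]=O>>C/[C:6]([N:4](N)[CH:1]=O)=[CH:7]/C`, and the second reaction is `[H]/[N:2]=[CH:5]/CC(C)[CH:10](N)[NH2:3]>>[H]/[N:3]=[C:10](\N)C(C)C[CH2:5][NH2:2]`.

Take the first reaction. Its starting molecule is an open chain of four carbons with one branch. C6 carries a methyl group and a double bond to N4, and N4 carries an amino group: the two nitrogens belong to a hydrazone. C7, next to C6, carries one hydrogen, another methyl group and a formyl group. The carbon of the formyl group is C1, which holds its own hydrogen and a double bond to oxygen. C7 stands between two double-bonded carbons, C6 on one side and C1 on the other.

What changes is where the formyl group sits. It starts on C7 and ends on N4, with C6 lying between the two. C7-C1 breaks and C1-N4 forms. C7-C6 rises to a double bond, and C6-N4 drops to a single bond. That makes one bond formed, one broken and two that change their order. At the transition state the reacting atoms C1, C7, C6 and N4 form a ring of four atoms.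

The amino group stays on N4, the two methyl groups stay on C6 and C7, and C7 keeps its hydrogen. The formyl group travels whole: C1 keeps its hydrogen and its oxygen. At the end N4 has three neighbours, C6, C1 and the amino nitrogen, and the new carbon-carbon double bond between C6 and C7 carries a methyl group on each carbon. The carbon-nitrogen double bond of the start has gone, and a formyl group on nitrogen stands where a formyl group on carbon stood.

Each barrier is counted from the minimum at the reactant end of the path; all stand at ωB97M-V/def2-TZVP on geometries from B3LYP-D3(BJ)/def2-SVP in the gas phase. Zero-point and thermal terms come from a frequency calculation at B3LYP-D3(BJ)/def2-SVP, at 298.15 K. For the first reaction, in kcal/mol: 43.2 in electronic energy, 42.1 with zero-point energy, 41.8 as an enthalpy, 42.5 as a free energy (harmonic, 1 atm), 42.2 as a free energy (low modes after Grimme, 1 M).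

The second reaction starts from another open chain, and this one holds three nitrogens and no oxygen. The chain runs from C5 through a methylene carbon and a carbon with a methyl branch to C10. C5 carries one hydrogen and a double bond to N2, and N2 carries a hydrogen of its own: this end is an imine. C10 carries H10 and two amino groups on the same carbon. One of the two amino groups holds N3, and one of the two hydrogens on N3 is H3. The other amino group has no label and takes no part.

The change here moves two hydrogens from one end of the chain to the other. H10 passes from C10 to C5, and H3 passes from N3 to N2. C10-H10 breaks and C5-H10 forms. N3-H3 breaks and N2-H3 forms. C10-N3 rises to a double bond, and C5-N2 drops to a single bond. Two bonds form, two bonds break, and two change their order. At the transition state the reacting atoms C5, H10, C10, N3, H3 and N2 form a ring of six atoms.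

The chain of carbons between C5 and C10 stays as drawn, methyl branch included. At the end C5 is a methylene group with an amino group built on N2, and C10 is the carbon of an amidine, with a double bond to N3 and a single bond to the amino group that took no part. The imine has gone from one end of the chain, and the amidine stands at the other.

The second reaction's barrier in kcal/mol: electronic energy 48.0; with zero-point energy 44.0; enthalpy 43.2; free energy (harmonic, 1 atm) 45.0; free energy (low modes after Grimme, 1 M) 44.9.

Each drawing has one molecule on the left of the arrow and one on the right. A move of the standard state from 1 atm to 1 M changes neither free-energy barrier: one species goes in and one saddle point comes out in each reaction. Apart from the standard state, the last step moves the first reaction's barrier by about -0.2 and the second's by about -0.1 kcal/mol: the low modes' treatment after Grimme.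

Now the two drawings beside each other. Each starting molecule is an open chain of eight heavy atoms. Each holds a carbon-nitrogen double bond at the start that is a single bond at the end, and in each a single bond elsewhere in the molecule becomes a double bond. The new double bond stands between two carbons in the first reaction and between a carbon and a nitrogen in the second. What travels in the first reaction is a formyl group, a carbon with its oxygen and its hydrogen; what travels in the second is a pair of hydrogens. The reacting atoms form a ring of four atoms in the first reaction and of six in the second. Counted off the drawings, the first starting molecule holds ten bonds to hydrogen and the second thirteen, and each product holds as many as its starting molecule.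

Side by side, one or more of the bonds that form or break in the second reaction end at a hydrogen atom, in the first reaction none does; both start from one molecule and end as one; the two are paired because their electronic barriers lie within 5.0 kcal/mol, their heavy atoms within three, they share no molecule and are not of one class.

In electronic energy the second reaction's barrier is the higher by 4.8 kcal/mol, in free energy (low modes after Grimme, 1 M) by 2.7 kcal/mol: the gap has shrunk by 2.1 kcal/mol. Zero-point energy changes the first reaction's barrier less the second's by +2.9, the step to enthalpy by +0.5, the step to free energy by -1.1 and the last step by -0.2 kcal/mol: +2.1 kcal/mol in all, from -4.8 kcal/mol in electronic energy to -2.7 kcal/mol in free energy (low modes after Grimme, 1 M); a plus raises the first reaction's barrier against the second's. Of the four steps zero-point energy moves the gap most; among pairs of this kind (a hydrogen at the changing bonds in one reaction alone; both from one molecule to one) drawn as this one is, computed alike, in which one step leads at all, it is that step in 74 of every 100; the parts of zero-point energy and of the step to free energy have opposite signs. With zero-point energy the second reaction's barrier changes by -4.0 and the first reaction's by -1.1 kcal/mol: the lower step, by 2.9 kcal/mol, is the second reaction's.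

The bond C10-H10 sits on the carbon that carries the two amino groups in the starting molecule. In the calculation, the first reaction has ten modes above 2,500 cm-1 in the reactant and ten at the saddle point; the second has thirteen and eleven; in both the first count equals the number of bonds to hydrogen atoms; in the second reaction two bonds to hydrogen break, C10-H10 and N3-H3, and two such modes are missing at the saddle point; in the first reaction none breaks and none is missing.

Counting the hydrogen stretches apart from everything else, of the two zero-point steps the modes above 2,500 cm-1 give 0.0 in the first reaction and -8.9 kcal/mol in the second, 8.9 kcal/mol apart, the lower in the second reaction; all other modes together give -1.1 in the first and +4.9 kcal/mol in the second.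

With a formyl shift on one side and a transfer of two hydrogens on the other, in this pair, as in 79 of 100 of its kind, the lower zero-point step is that of the reaction with a hydrogen among the atoms whose bonds form or break; here every pair of the kind is counted, whichever step leads, and only the two zero-point steps are compared. The modes above 2,500 cm-1 are the stretches of the bonds to hydrogen; in the second reaction the two bonds to hydrogen that break have no such stretch at the saddle point, and these stretches' zero-point energy comes off the barrier; of the 8.9 kcal/mol that the modes above 2,500 cm-1 put between the two zero-point steps, all other modes together take back 6.0 kcal/mol.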